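`N#C[C@H:7]([CH2:2]C(F)(F)F)[O:9][CH:8]=[O:6]`

One position changes in this series, C2, and the groups tried on it are trifluoromethyl, methyl, methoxycarbonyl and methoxy. As a bench chemist I start from a drawing, here that of the trifluoromethyl member: `N#C[C@H:7]([CH2:2]C(F)(F)F)[O:9][CH:8]=[O:6]>>N#C/[CH:7]=[CH:2]/C(F)(F)F.[O:9]=[CH:8][OH:6]`. The reactant is `N#C[C@H:7]([CH2:2]C(F)(F)F)[O:9][CH:8]=[O:6]`. C7 holds the cyano group and, through O9, the formate; C2 is its neighbour and holds H2 and the group under test. The formate carries its carbonyl oxygen, O6, on C8. Counting round from H2 through C2, C7, O9, C8 and O6 gives a ring of six atoms at the transition state, and all four members share that ring.

The drawing asks for three changes outright: H2-O6 forms, H2-C2 breaks and C7-O9 breaks. In the same step C2-C7 rises to a double bond, O9-C8 rises to a double bond and C8-O6 drops to a single bond. What comes off is formic acid, `O=CO`, and what stays is the alkene `N#C/C=C/C(F)(F)F`, with the cyano group on one alkene carbon and the varied group on the other.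

Every member does this same job. What differs sits right on C2, the carbon that gives up H2: the group there stands outside the ring, bonded to one of its atoms. The three other reactants are `C[CH2:2][C@@H:7](C#N)[O:9][CH:8]=[O:6]`, `COC(=O)[CH2:2][C@H:7](C#N)[O:9][CH:8]=[O:6]` and `CO[CH2:2][C@@H:7](C#N)[O:9][CH:8]=[O:6]`. Sorted by the atom bonded to C2, the four fall into two lots. Trifluoromethyl, methyl and methoxycarbonyl all put a carbon there, and that carbon carries three fluorines, three hydrogens, or a carbonyl oxygen and a methoxy oxygen. The methoxy member puts an oxygen there. The methoxycarbonyl member has a carbonyl group of its own on C2, and its transition state is s-cis: the oxygen of that group stands on the same side of its bond to C2 as the forming double bond C2-C7.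

Four reactants, one ring, one position changed. How high is the climb for each, and what moves along with it from member to member?

A word on the energies: unless the sentence names something else, read every energy as electronic energy at ωB97M-V/def2-TZVP on geometries from B3LYP-D3(BJ)/def2-SVP in the gas phase and every barrier as measured from the reactant at its lowest located minimum. For the loss of formic acid from these four esters, in rising order of the barrier in electronic energy above the reactant at its lowest located minimum at ωB97M-V/def2-TZVP//B3LYP-D3(BJ)/def2-SVP in the gas phase: the methoxycarbonyl member, 46.0 kcal/mol; the trifluoromethyl member, 50.6 kcal/mol; the methyl member, 54.4 kcal/mol; the methoxy member, 55.5 kcal/mol. Those climbs span a range of 9.5 kcal/mol between the lowest and the highest value of the barrier in electronic energy above the reactant at its lowest located minimum at ωB97M-V/def2-TZVP//B3LYP-D3(BJ)/def2-SVP in the gas phase in the series.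

Those are barriers for one step, and a chemist planning a route also asks what the whole change costs. From ester to alkene and formic acid, in rising order of the reaction energy in electronic energy between the separate, relaxed molecules of the two sides at ωB97M-V/def2-TZVP//B3LYP-D3(BJ)/def2-SVP in the gas phase: the methoxy member, 4.4 kcal/mol; the methyl member, 11.0 kcal/mol; the methoxycarbonyl member, 12.8 kcal/mol; the trifluoromethyl member, 14.8 kcal/mol.

Does the reaction energy go along with the barrier here?

Among the four members, in five of the six pairs that differ in both, the lower barrier in electronic energy above the reactant at its lowest located minimum at ωB97M-V/def2-TZVP//B3LYP-D3(BJ)/def2-SVP in the gas phase goes with the higher reaction energy between the separate, relaxed molecules of the two sides, in the other one with the lower.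

The next thing to look at is the ring itself. By bond order is meant the Wiberg bond order in the IAO basis, by charge the IAO charge, at B3LYP-D3(BJ)/def2-SVP. Start with the hydrogen in transit. How close has H2 come to O6 at the transition state? In the optimised structures, in rising order of the length of H2-O6 at the transition state: the methoxycarbonyl member, 1.20 Å, and the trifluoromethyl member, 1.22 Å, about the same; the methoxy member, 1.34 Å, and the methyl member, 1.34 Å, about the same.

Does this distance go along with the barrier?

Among the four members, in every pair that differs in both, the lower barrier in electronic energy above the reactant at its lowest located minimum at ωB97M-V/def2-TZVP//B3LYP-D3(BJ)/def2-SVP in the gas phase goes with the shorter H2-O6 distance at the transition state; in two further pairs the barrier differs though that distance does not.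

Now the carbon that carries the varied group and gives up H2. Across the members, in rising order of the charge on C2 at the transition state: the methoxycarbonyl member, -0.39 e, and the trifluoromethyl member, -0.39 e, about the same; the methyl member, -0.29 e; the methoxy member, -0.08 e.

Does the charge on C2 go along with the barrier?

Among the four members, in every pair that differs in both, the lower barrier in electronic energy above the reactant at its lowest located minimum at ωB97M-V/def2-TZVP//B3LYP-D3(BJ)/def2-SVP in the gas phase goes with the more negative charge on C2 at the transition state; in one further pair the barrier differs though that charge does not.

C7, the other alkene carbon, is the next atom to read. At that carbon, in rising order of the charge on C7 at the transition state: the methoxy member, 0.02 e; the methyl member, 0.05 e, and the trifluoromethyl member, 0.05 e, and the methoxycarbonyl member, 0.06 e, about the same. For O9, the oxygen that leaves C7, in rising order of the charge on O9 at the transition state: the methoxy member, -0.44 e, and the methyl member, -0.44 e, about the same; the trifluoromethyl member, -0.40 e; the methoxycarbonyl member, -0.37 e. For O6, the oxygen that takes up H2, in rising order of the charge on O6 at the transition state: the methoxy member, -0.46 e, and the methyl member, -0.45 e, about the same; the trifluoromethyl member, -0.42 e, and the methoxycarbonyl member, -0.41 e, about the same.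

How far has the whole ring reorganised at the top of the climb? The transition state is central in all four members. Member by member, on average the three forming and breaking bonds stand at 54% of their change in bond order at the transition state of the methoxycarbonyl member, and on average the three forming and breaking bonds stand at 55% of their change in bond order at the transition state of the trifluoromethyl member. For the remaining two, on average the three forming and breaking bonds stand at 51% of their change in bond order at the transition state of the methyl member, and on average the three forming and breaking bonds stand at 50% of their change in bond order at the transition state of the methoxy member.

Then there is the question of how evenly the bonds change. The optimised structures come out with a synchronicity of 0.98 at the transition state of the trifluoromethyl member, a synchronicity of 0.90 at the transition state of the methyl member and a synchronicity of 0.88 at the transition state of the methoxy member, and the ester group on C2 gives a synchronicity of 0.93 at the transition state of the methoxycarbonyl member. The hydrogen transfer itself can be read for one member: at the transition state of the trifluoromethyl member, H2-C2 and H2-O6 are about equally far along.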